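`[H]/N=[C:4](/C)[NH2:7].N/[CH:8]=[CH:2]\N`

Which bonds have to be made and broken among C4, N7, C8 and C2, as you read this reaction from left to right: `[H]/N=[C:4](/C)[NH2:7].N/[CH:8]=[CH:2]\N>>[H]/N=[C:4](/C)[C@H:8](N)[CH:2](N)[NH2:7]`? A carbon-carbon bond forms, a carbon-nitrogen bond forms, a carbon-nitrogen bond breaks and a carbon-carbon double bond becomes a single bond: this pattern the step shares with the other members of its class, steps that start from two molecules, all from a public data set, all recomputed at one level. Membership goes by the changing bonds and by which of them share an atom, not by what else the molecules bear; the largest member has 10 non-hydrogen atoms.

Now look at your two molecules. The left one, `[H]/N=[C:4](/C)[NH2:7]`, is an amidine: C4 carries a methyl group, a nitrogen joined to it by a double bond, and the amino nitrogen N7. The right one, `N/[CH:8]=[CH:2]\N`, is a diaminoethene: C2 and C8 share the double bond, and each of them bears one amino group and one hydrogen. What has to happen between these two molecules? C4-C8 forms, and N7-C2 forms. C4-N7 breaks, and C2-C8 drops to a single bond. What shape do the reacting atoms take on the way? At the saddle point, C4, N7, C2 and C8 form a ring of four atoms. And what is new in the product, `[H]/N=[C:4](/C)[C@H:8](N)[CH:2](N)[NH2:7]`? C4 now bears C8 in the place of N7. C8 bears C4, C2, its own amino group and a hydrogen, and it is a stereocentre as drawn. C2 bears two amino groups, N7 and its own, beside C8 and a hydrogen.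

One level throughout, B3LYP-D3(BJ)/def2-SVP, geometries and harmonic frequencies included; 298.15 K, ideal gases at 1 atm each; in this class two molecules meet at the saddle point; each barrier is taken from the separated molecules. A free energy of activation holds more than the electronic barrier: the changes in zero-point energy and thermal enthalpy, and the entropy change times minus the temperature. +15.4 kcal/mol: that is the correction of this step, whose barrier is 50.9 kcal/mol in electronic energy and 66.3 kcal/mol in free energy. The entropy term alone comes to +15.3 kcal/mol: at the saddle point two molecules move as one unit, and free motion has turned into vibration. 210 steps counted for the class: a median correction of +14.1 kcal/mol, four in five between +12.6 kcal/mol and +15.5 kcal/mol; this step's correction lies inside that range. With 14.1 kcal/mol added, the electronic barrier met the barrier in free energy within 1.5 kcal/mol in at least four of five counted steps; the same serves for a further step of the class. For this step the sum is 65.0 kcal/mol, the computed barrier 66.3 kcal/mol: a gap of 1.3 kcal/mol, inside the margin.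

How often such an estimate holds was counted on some computed cases of the class; for further cases it may hold less often.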